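`COC(OC)[C:2]#[CH:1].C[S:5][OH:4]`

Which bonds are made and broken between C1, C2, O4, S5 and H4 can be read from the labelled reaction `COC(OC)[C:2]#[CH:1].C[S:5][OH:4]>>COC(OC)[C:2](=[CH2:1])[S@@:5](C)=[O:4]`. As drawn, from left to right, this step is a syn addition of a sulfenic acid to an alkyne over five centres, giving the vinyl sulfoxide. C1-H4 and C2-S5 are the two bonds that form, and O4-H4 is the bond that breaks. The alkyne is a terminal one: C1 carries one hydrogen, and C2 carries the acetal carbon, which bears two methoxy groups and a hydrogen. In the sulfenic acid, S5 carries a methyl group and O4, and O4 carries H4. H4 passes from O4 to C1, which ends as a terminal methylene carbon with two hydrogens. S5 bonds to C2, the internal alkyne carbon, next to the acetal carbon. C1-C2, drawn triple in the alkyne, is drawn double in the product. C2 bears no hydrogen: its three neighbours are C1, S5 and the acetal carbon. In the product S5 has three neighbours, the methyl carbon, O4 and C2, with the sulfur-oxygen bond drawn double where the acid has it single, and the drawing fixes one configuration at S5. The zero of every barrier is the separated molecules; barriers are told in electronic energy, at B3LYP-D3(BJ)/def2-SVP; every structure stays as optimised in the gas phase; a solvent model changes the energy alone. From the gas phase to a conductor-like polarizable continuum model of toluene this step's barrier goes from 2.2 kcal/mol to 4.7 kcal/mol; the shift with the change of medium is +2.5 kcal/mol. In the class as counted, 338 steps, the barrier shifts by a median of +1.8 kcal/mol, in eight of ten steps by +1.4 kcal/mol to +2.1 kcal/mol; this step, itself counted, lies above that span. When a further step of the class is taken up, add 1.8 kcal/mol to its barrier in the gas phase to estimate the one in the conductor-like model of toluene, plus or minus 0.4 kcal/mol, the span's greatest distance from the median; what the margin covers is the shift's spread among the counted steps, not a model's error. Carried out on this step, the rule gives 2.2 kcal/mol plus 1.8 kcal/mol, that is 4.0 kcal/mol, and the calculation in the conductor-like model of toluene has 4.7 kcal/mol; the gap, 0.7 kcal/mol, lies outside the margin; without the 1.8 kcal/mol of the rule the gap is 2.5 kcal/mol.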